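In `O=C[C@H]1[C@H](c2ccco2)[C@H:2]2[C:1](=O)[O:4][C@@H:8]1[CH:7]=[CH:6]2>>O=[C:1]=[O:4].O=C[C@H]1[C@H](c2ccco2)[CH:2]=[CH:6][CH:7]=[CH:8]1` two bonds have to be broken, C2-C1 and C8-O4, and none has to be made between atoms that were apart. Both belong to the bridge of the bicyclic reactant: C1 carries the carbonyl oxygen and is tied to C2 on one side and, through O4, to C8 on the other. C1 departs with O4 and the carbonyl oxygen as carbon dioxide, and O4-C1 rises to a double bond. The carbon ring that remains has six members, and its aldehyde and furyl substituents stay in place. In that ring C2-C6 and C7-C8 rise to double bonds and C6-C7 drops to a single bond, which turns the alkene bridge of the reactant into the diene of `O=C[C@@H]1C=CC=C[C@H]1c1ccco1`. As drawn, from left to right, this step is a retro-Diels-Alder loss of carbon dioxide from the bicyclic adduct of a 2-pyrone and an alkene.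

The saddle point and the minima on both sides were optimised at B3LYP-D3(BJ)/def2-SVP, and every other level in this discussion is a single point on those geometries. How high does the saddle point lie above the reactant, and how far does that number differ from level to level? Does the loss of carbon dioxide release energy between the separate molecules at each of these levels?

For the energies, barriers are counted from the reactant at its lowest located minimum; unless something else is named they are given in electronic energy, in the gas phase, at B3LYP-D3(BJ)/def2-SVP. The calculation gives a barrier of 32.4 kcal/mol above the reactant at its lowest located minimum, in electronic energy at B3LYP-D3(BJ)/def2-SVP in the gas phase. For the step as a whole it has a reaction energy of -3.9 kcal/mol between the separate, relaxed molecules of the two sides, in electronic energy at B3LYP-D3(BJ)/def2-SVP in the gas phase.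

The first single point, B3LYP/6-31G(d), has another basis set. Its barrier entry is a barrier of 32.6 kcal/mol above the reactant at its lowest located minimum, in electronic energy at B3LYP/6-31G(d)//B3LYP-D3(BJ)/def2-SVP in the gas phase. The two sides of the step stand at a reaction energy of -8.2 kcal/mol between the separate, relaxed molecules of the two sides, in electronic energy at B3LYP/6-31G(d)//B3LYP-D3(BJ)/def2-SVP in the gas phase. With B3LYP-D3(BJ)/def2-SVP as the reference, B3LYP/6-31G(d)//B3LYP-D3(BJ)/def2-SVP moves the barrier, counted from the reactant at its lowest located minimum, by no more than 0.2 kcal/mol, which counts as about the same, in electronic energy in the gas phase.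

Then come two single points that share one basis set, beginning with PBE0-D3(BJ)/def2-SVP. This single point yields a barrier of 37.6 kcal/mol above the reactant at its lowest located minimum, in electronic energy at PBE0-D3(BJ)/def2-SVP//B3LYP-D3(BJ)/def2-SVP in the gas phase. For the whole step it yields a reaction energy of 3.2 kcal/mol between the separate, relaxed molecules of the two sides, in electronic energy at PBE0-D3(BJ)/def2-SVP//B3LYP-D3(BJ)/def2-SVP in the gas phase. With B3LYP-D3(BJ)/def2-SVP as the reference, PBE0-D3(BJ)/def2-SVP//B3LYP-D3(BJ)/def2-SVP gives a barrier, counted from the reactant at its lowest located minimum, that is 5.2 kcal/mol higher, in electronic energy in the gas phase.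

The second of the two is ωB97X-D/def2-SVP. Here the saddle point comes out with a barrier of 39.6 kcal/mol above the reactant at its lowest located minimum, in electronic energy at ωB97X-D/def2-SVP//B3LYP-D3(BJ)/def2-SVP in the gas phase. The step as a whole comes out with a reaction energy of -0.9 kcal/mol between the separate, relaxed molecules of the two sides, in electronic energy at ωB97X-D/def2-SVP//B3LYP-D3(BJ)/def2-SVP in the gas phase. With B3LYP-D3(BJ)/def2-SVP as the reference, ωB97X-D/def2-SVP//B3LYP-D3(BJ)/def2-SVP gives a barrier, counted from the reactant at its lowest located minimum, that is 7.2 kcal/mol higher, in electronic energy in the gas phase.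

The remaining name, M06-2X/6-311+G(d,p), brings both another functional and another basis set. On the same structures the calculation arrives at a barrier of 39.3 kcal/mol above the reactant at its lowest located minimum, in electronic energy at M06-2X/6-311+G(d,p)//B3LYP-D3(BJ)/def2-SVP in the gas phase. The two sides of the step stand at a reaction energy of -4.0 kcal/mol between the separate, relaxed molecules of the two sides, in electronic energy at M06-2X/6-311+G(d,p)//B3LYP-D3(BJ)/def2-SVP in the gas phase. With B3LYP-D3(BJ)/def2-SVP as the reference, M06-2X/6-311+G(d,p)//B3LYP-D3(BJ)/def2-SVP gives a barrier, counted from the reactant at its lowest located minimum, that is 6.9 kcal/mol higher, in electronic energy in the gas phase.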